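`C[C:8](=[O:3])[O:9][C@H:4](C#N)[CH3:7]>>C[C:8]([OH:3])=[O:9].N#C[CH:4]=[CH2:7]`

`CN(C)C(=O)[C@H:4]([O:9][C:8](C)=[O:3])[CH3:7]>>C[C:8]([OH:3])=[O:9].CN(C)C(=O)[CH:4]=[CH2:7]`

Read from left to right, both reactions drawn here are of one class: each is an ester pyrolysis (syn elimination of an acid from a carboxylic or carbonic ester).

In the 1-cyanoethyl member and the 1-(dimethylcarbamoyl)ethyl member alike, the ester end of the molecule is the same: the carbonyl carbon C8 carries a methyl group, a double bond to O3 and a single bond to O9, and O9 is joined to C4. C4 in turn bears one hydrogen and the methyl carbon C7, and H7 is one of the hydrogens on C7. The same changes are drawn in both reactions: H7-O3 forms, H7-C7 breaks and C4-O9 breaks. O9-C8 rises to a double bond, C8-O3 drops to a single bond, and C7-C4 rises to a double bond. The reacting atoms form a ring of six atoms at the transition state. The one changed group stands directly on C4, a reacting atom: it is a cyano group in the 1-cyanoethyl member and a dimethylcarbamoyl group, attached through its carbonyl carbon, in the 1-(dimethylcarbamoyl)ethyl member. No bond of this group forms or breaks as drawn. Both members give acetic acid, with the former H7 now on O3. The second product is acrylonitrile from the 1-cyanoethyl member and the dimethylamide of acrylic acid from the 1-(dimethylcarbamoyl)ethyl member.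

Electronic energy and the level B3LYP-D3(BJ)/def2-SVP apply to every barrier here; no structure is optimised anew in the solvent model: the geometries are the gas-phase ones; a barrier means, for both members, the height above the reactant at its lowest located minimum; gaps of 1.0 kcal/mol or less are left uncalled. The 1-cyanoethyl member comes to a barrier of 47.2 kcal/mol in the gas phase, the 1-(dimethylcarbamoyl)ethyl member to one of 45.7 kcal/mol; the 1-(dimethylcarbamoyl)ethyl member's is the lower by 1.5 kcal/mol. The barriers in a conductor-like polarizable continuum model of acetonitrile are 47.8 kcal/mol for the 1-cyanoethyl member and 46.1 kcal/mol for the 1-(dimethylcarbamoyl)ethyl member; the 1-(dimethylcarbamoyl)ethyl member's is the lower by 1.7 kcal/mol. The change from the gas phase to the conductor-like model of acetonitrile moves the 1-cyanoethyl member's barrier by +0.6 kcal/mol and the 1-(dimethylcarbamoyl)ethyl member's by +0.4 kcal/mol; taken as the 1-(dimethylcarbamoyl)ethyl member's barrier less the 1-cyanoethyl member's, the gap is -1.5 kcal/mol in the gas phase and -1.7 kcal/mol in the conductor-like model of acetonitrile, a move of 0.2 kcal/mol. Across 195 counted pairs of 216 reactions in this class, the same change of medium moves a barrier by 0.6 kcal/mol in the median and a pair's gap by 0.6 kcal/mol, sizes without sign; eight of ten gaps move by 1.4 kcal/mol or less; among the 136 pairs with a called gap in the gas phase the order is the same in the conductor-like model of acetonitrile for 129, the other way round for none and too close to call for 7; this pair is one of those counted. As for a further pair of this class, the gap in the gas phase stands for the gap in the conductor-like model of acetonitrile, give or take 1.4 kcal/mol in eight cases of ten; a barrier by itself moves by 0.6 kcal/mol in the median, no further than a gap (0.6 kcal/mol); how true the continuum model is lies outside these numbers. Worked on this pair: a move of 0.2 kcal/mol, within the allowance of 1.4 kcal/mol; the pair's order holds: the 1-(dimethylcarbamoyl)ethyl member has the lower barrier in the gas phase and in the conductor-like model of acetonitrile.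

How often such an estimate holds was counted on some computed cases of the class; for further cases it may hold less often.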